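Student: How do I think this step through from the drawing alone: `CC(C)(C)[C:7]#[N+:8][N-:3]C.FC[C:1]#[CH:9]>>CC(C)(C)[c:7]1[n:8][n:3](C)[cH:9][c:1]1CF`?

Tutor: When this step reaches its saddle point, has one of the two new bonds come further than the other? Keep that question in mind while we read the drawing.

The step drawn here, read from left to right, is a 1,3-dipolar cycloaddition of a nitrile imine to an alkyne.

Partner A is `C[N-:3][N+:8]#[C:7]C(C)(C)C`, which bears N3, C7 and N8, and partner B is `[CH:9]#[C:1]CF`, which bears C1 and C9.

Read partner A along its chain. C7 carries a tert-butyl group and is drawn with a triple bond to N8, which has a positive formal charge. N8 is joined to N3, which has a negative formal charge and carries a methyl group. In partner B, a triple bond joins C1 and C9. C9 is the end carbon with its hydrogen, and C1 carries the fluoromethyl group.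

Now look at the product. C7 is joined to C1 and N3 is joined to C9, so two bonds form and a ring of five atoms closes. In that ring the tert-butyl group on C7 stands next to the fluoromethyl group on C1, and the methyl group stays on N3. Three things are open: how far each new bond has come at the saddle point, which partner gives electrons, and how high the climb is.

Begin with the geometry. At the saddle point the reacting atoms form a ring of five atoms, and the structure has a single imaginary frequency of 304i cm-1. The optimised structure has lengths of 2.47 Å for C7-C1 and 2.28 Å for N3-C9 at the transition state. Set these beside the product, with a C7-C1 distance of 1.43 Å at the product end of the path and an N3-C9 distance of 1.36 Å.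

Distances are one measure, and bond orders are another. By bond order is meant the Wiberg bond order in the IAO basis, by charge the IAO charge, at B3LYP-D3(BJ)/def2-SVP. At the saddle point the calculation finds a C7-C1 bond order of 0.19 at the transition state and an N3-C9 bond order of 0.23. The two bonds drawn as triple bonds show a C7-N8 bond order of 2.10 and a C1-C9 bond order of 2.62. Now for your progress question: C7-C1 stands at 14% of its change in bond order, and N3-C9 stands at 17% of its change in bond order. That brings us back to where we started: N3-C9 and C7-C1 are about equally far along at the transition state, with a synchronicity of 0.91 at the transition state. As for the path as a whole, the path runs in one stage. The two forming bonds have made 16% of their change in bond order on average at the transition state, and this is an early transition state.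

Which partner gives electrons? Partner A has given up 0.10 e of charge at the transition state, and partner B has taken up 0.10 e of charge at the transition state. Turning to the frontier orbitals, the gap from the HOMO of partner B to the LUMO of partner A at B3LYP-D3(BJ)/def2-SVP, 7.4 eV, is larger than the gap from the HOMO of partner A to the LUMO of partner B at B3LYP-D3(BJ)/def2-SVP, 5.8 eV.

Energies come next, and one convention covers them: unless something else is named, an energy here is a free energy (low modes after Grimme, 1 M) at ωB97M-V/def2-TZVP on geometries from B3LYP-D3(BJ)/def2-SVP in the gas phase and a barrier is counted from the complex of the two partners. What does it cost to bend each partner into shape? The electronic distortion energy of partner A at B3LYP-D3(BJ)/def2-SVP in the gas phase, 8.5 kcal/mol, is larger than that of partner B, 5.9 kcal/mol. Against that cost stands an electronic interaction energy of -12.9 kcal/mol between the two distorted partners at the transition state at B3LYP-D3(BJ)/def2-SVP in the gas phase.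

How high is the climb? The calculation gives a barrier of 11.1 kcal/mol at ωB97M-V/def2-TZVP//B3LYP-D3(BJ)/def2-SVP in the gas phase, in free energy (low modes after Grimme, 1 M), above the complex of the two partners.

And where does the step end? Beyond the saddle point comes a reaction energy of -101.7 kcal/mol at ωB97M-V/def2-TZVP//B3LYP-D3(BJ)/def2-SVP in the gas phase, in free energy (low modes after Grimme, 1 M), between the minima at the two ends of the path.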